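Both reactions start from a four-membered ring of one nitrogen and three carbons, and both carry a trifluoromethyl group on the ring carbon that is doubly bonded to nitrogen. For the 4-acetylphenyl member the step is drawn as `CC(=O)c1ccc([C@@H:9]2[CH2:7][C:8](C(F)(F)F)=[N:6]2)cc1>>CC(=O)c1ccc(/[CH:9]=[N:6]/[C:8](C(F)(F)F)=[CH2:7])cc1`, and for the propanoyl member as `CCC(=O)[C@H:9]1[CH2:7][C:8](C(F)(F)F)=[N:6]1>>CCC(=O)/[CH:9]=[N:6]/[C:8](C(F)(F)F)=[CH2:7]`.

What happens to the atoms in these drawings? C7-C9 breaks and the ring opens to a chain. C7-C8 rises to a double bond, N6-C9 rises to a double bond, and C8-N6 drops to a single bond. The trifluoromethyl group stays on C8 throughout.

What has been changed, and where does it sit? The change is the group on C9: a 4-acetylphenyl group in one member, a propanoyl group in the other. C9 is one of the two atoms of the breaking bond C7-C9. The varied group stands directly on an atom that loses a bond. Two questions open from here. Does the group on C9 alter the barrier? And what does the transition state of each member look like at the two ends of the breaking bond?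

The barrier comes first, and with it the terms for every energy in this text: the level is ωB97M-V/def2-TZVP//B3LYP-D3(BJ)/def2-SVP in the gas phase and the energies are given in electronic energy, unless something else is named; a barrier is counted from the reactant at its lowest located minimum. Across the pair, from the propanoyl member to the 4-acetylphenyl member the barrier in electronic energy above the reactant at its lowest located minimum at ωB97M-V/def2-TZVP//B3LYP-D3(BJ)/def2-SVP in the gas phase goes down by 4.9 kcal/mol, from 35.5 kcal/mol to 30.6 kcal/mol.

Where along the path does the saddle point lie in each member? In the calculation, the transition state is central in both members.

Now to the bond that carries the varied group. C7-C9 has two ends, and each can be inspected in both transition states. For the charges used here, by bond order is meant the Wiberg bond order in the IAO basis, by charge the IAO charge, at B3LYP-D3(BJ)/def2-SVP. The end that bears the varied group comes next: the charge on C9 at the transition state of the propanoyl member, -0.01 e, is more negative than that at the transition state of the 4-acetylphenyl member, 0.04 e. At C7, the end that stays bound to C8, the charge on C7 at the transition state of the propanoyl member, -0.30 e, is more positive than that at the transition state of the 4-acetylphenyl member, -0.34 e.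

Where does each path end, once the ring has opened to the chain? For the two open products, the reaction energy in electronic energy between the separate, relaxed molecules of the two sides at ωB97M-V/def2-TZVP//B3LYP-D3(BJ)/def2-SVP in the gas phase for the propanoyl member, -4.0 kcal/mol, is higher than that for the 4-acetylphenyl member, -7.5 kcal/mol.

One more pair of barriers remains, from the method that produced the geometries. Here, the barrier in electronic energy above the reactant at its lowest located minimum at B3LYP-D3(BJ)/def2-SVP in the gas phase for the propanoyl member, 31.7 kcal/mol, is higher than that for the 4-acetylphenyl member, 26.2 kcal/mol.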